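The forecaster saw the structures, the bonds that change, the level and the medium, and it saw no number of the calculation. The step as drawn is `[H]/[N:4]=[CH:8]/C.C#[C:6][CH2:1][NH:7]CC>>CC[N:7]=[CH2:1].C#[C:6][CH:8](C)[NH2:4]`. Here partner A is `C#[C:6][CH2:1][NH:7]CC`, which bears C1, H7, C6 and N7, and partner B is `[H]/[N:4]=[CH:8]/C`, which bears N4 and C8. In partner A, N7 carries an ethyl group, the hydrogen H7 and the methylene carbon C1, and C1 is joined to the alkyne carbon C6. In partner B, C8 and N4 share a double bond, and C8 carries a methyl group. Two bonds form, C8-C6 and N4-H7, and two break, C6-C1 and H7-N7. C1-N7 rises to a double bond, and C8-N4 drops to a single bond. The reacting atoms N7, C1, C6, C8, N4 and H7 form a ring of six atoms at the transition state.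

The forecaster pictured an alkynyl transfer coupled with a hydrogen transfer inside an ene-like ring. It reasoned that the lone pair of N7 would push into C6-C1 and build the new double bond at C1. C6 would then add as a nucleophilic carbon to the electrophilic C8, while N4 would pick up H7. The forecaster thought that an alkynyl carbon would tolerate partial carbanionic character. The forecaster judged that breaking a carbon-carbon sigma bond in such a ring would still be costly. A heavy atom in transit should demand a tight geometry, and the barrier should lie above that of a simple hydrogen-transfer ene reaction. The forecaster reasoned that the same set of bonds would stand on each side and that the step would be close to thermoneutral. A roughly symmetric transition state should result, with C8-C6 only slightly longer than C6-C1 and the transition state placed centrally.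

The saddle point in the calculation has a single imaginary frequency of 1331i cm-1. H7-N7 makes up 51% of the stretching of the four forming and breaking bonds in the imaginary mode, and N4-H7 makes up 47% of the stretching of the four forming and breaking bonds in the imaginary mode. C8-C6 makes up 1% of the stretching of the four forming and breaking bonds in the imaginary mode, and C6-C1 makes up 1% of the stretching of the four forming and breaking bonds in the imaginary mode. The new carbon-carbon bond ends the path with a C8-C6 distance of 1.48 Å at the product end of the path, and the optimised structure has a C8-C6 distance of 1.78 Å at the transition state. The forecast of 2.15 Å for C8-C6 came out 0.37 Å too long. The breaking bond opens the path with a C6-C1 distance of 1.48 Å at the reactant end of the path, and the same structure has a C6-C1 distance of 1.70 Å at the transition state. The forecast of 2.05 Å for C6-C1 came out 0.35 Å too long. For the hydrogen in transit, the geometry shows an H7-N7 distance of 1.30 Å and an N4-H7 distance of 1.24 Å.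

Bond orders come next: by bond order is meant the Wiberg bond order in the IAO basis, by charge the IAO charge, at B3LYP-D3(BJ)/def2-SVP. The two carbon-carbon bonds in play have a bond order of 0.63 for C8-C6 at the transition state and a bond order of 0.72 for C6-C1. The two bonds whose order shifts have a bond order of 1.26 for C1-N7 and a bond order of 1.29 for C8-N4. C8-C6 has covered 62% of the way to its product bond order, while C6-C1 has covered 31% of the way to its product bond order. N4-H7 has covered 53% of the way to its product bond order, and H7-N7 has covered 54% of the way to its product bond order. The four forming and breaking bonds have made 50% of their change in bond order on average. The blind forecast that the transition state would be central holds: this is a central transition state. C8-C6 is further along than C6-C1 at the transition state. As for the course of the reaction, the path has a single stage, and along the path H7-N7 and N4-H7 change together. Between the partners, partner A has given up 0.06 e of charge at the transition state, and partner B has taken up 0.06 e of charge at the transition state. On the orbital side, the gap from the HOMO of partner B to the LUMO of partner A at B3LYP-D3(BJ)/def2-SVP, 8.0 eV, is larger than the gap from the HOMO of partner A to the LUMO of partner B at B3LYP-D3(BJ)/def2-SVP, 6.3 eV.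

Energies enter now: energies are given in electronic energy at ωB97M-V/def2-TZVP//B3LYP-D3(BJ)/def2-SVP in the gas phase, unless something else is named, and a barrier is counted from the complex of the two partners. The step comes with a 0.9 kcal/mol reaction energy in electronic energy between the minima at the two ends of the path at ωB97M-V/def2-TZVP//B3LYP-D3(BJ)/def2-SVP in the gas phase. Deforming the partners has its price: the electronic distortion energy of partner A at B3LYP-D3(BJ)/def2-SVP in the gas phase, 52.5 kcal/mol, is larger than that of partner B, 21.6 kcal/mol. Set against this stands an electronic interaction energy of -31.4 kcal/mol between the two distorted partners at the transition state at B3LYP-D3(BJ)/def2-SVP in the gas phase. The 52.5 kcal/mol of electronic energy to distort partner A, the 21.6 kcal/mol of electronic energy to distort partner B and the electronic interaction energy of -31.4 kcal/mol between them add up to the barrier of 42.7 kcal/mol in electronic energy above the separated molecules at B3LYP-D3(BJ)/def2-SVP in the gas phase. The climb itself comes out as a barrier of 62.4 kcal/mol in electronic energy above the complex of the two partners at ωB97M-V/def2-TZVP//B3LYP-D3(BJ)/def2-SVP in the gas phase. The blind forecast of 36.0 kcal/mol for the barrier in electronic energy above the complex of the two partners at ωB97M-V/def2-TZVP//B3LYP-D3(BJ)/def2-SVP in the gas phase came out 26.4 kcal/mol too low.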